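In `CC(C)[BH-:8](C(C)C)[N+:4](C)=[CH2:6]>>CC(C)[B:8](C(C)C)[N:4](C)[CH3:6]`, how far has H8 travelled toward C6 by the time the saddle point is reached?

As drawn, from left to right, this step is a hydride shift from boron to carbon in the Lewis adduct of a borane and an imine. The step starts from the Lewis adduct of the borane and the imine, and the B-N bond stays; the saddle point and the path are computed here for that adduct alone, in the gas phase.

Start with what the drawing shows. B8 carries two isopropyl groups, H8 and N4, and has a formal negative charge. N4 carries a methyl group, has a formal positive charge and is joined by a double bond to C6, a methylene end. One bond has to form, H8-C6, and one has to break, B8-H8, while C6-N4 drops to a single bond. In the product B8 has three neighbours and no formal charge remains. What has to be known? The distances at the saddle point, how much of each bond change has happened there, and the height of the climb.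

The optimised structure has B8-H8 at 1.23 Å at the reactant end of the path. A saddle point with a single imaginary frequency of 400i cm-1 has 1.88 Å for H8-C6 and 1.27 Å for B8-H8 at the transition state. The new bond ends with H8-C6 at 1.09 Å at the product end of the path. Which bond carries the motion in that mode? Of the stretching of the two forming and breaking bonds in the imaginary mode, H8-C6 makes up 97%.

Distances leave open how much of each bond change has happened. For that question, by bond order is meant the Wiberg bond order in the IAO basis, by charge the IAO charge, at B3LYP-D3(BJ)/def2-SVP. The saddle point has a bond order of 0.13 for H8-C6 at the transition state and a bond order of 0.74 for B8-H8. H8-C6 stands at 14% of its change in bond order, and B8-H8 stands at 22% of its change in bond order. The two forming and breaking bonds have made 18% of their change in bond order on average, and the saddle point is early. Along the path the bonds change in one stage.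

And the two bonds at N4? The same structure has a bond order of 1.49 for C6-N4 at the transition state and a bond order of 0.63 for B8-N4. What charge does H8 carry on the way? The calculation has a charge of -0.07 e on H8 at the reactant end of the path, then a charge of 0.00 e on H8 at the transition state.

Now the cost. Here the level is ωB97M-V/def2-TZVP//B3LYP-D3(BJ)/def2-SVP in the gas phase, energies are told in electronic energy and a barrier is measured from the minimum at the reactant end of the path, save where something else is named. How high is the climb, and does the answer hang on the method? On the geometries optimised at B3LYP-D3(BJ)/def2-SVP, the saddle point's and those of the minima on both sides, the barrier in electronic energy above the minimum at the reactant end of the path in the gas phase comes to 28.5 kcal/mol at B3LYP-D3(BJ)/def2-SVP, 28.9 kcal/mol at B3LYP/6-31G(d), 29.0 kcal/mol at B3LYP-D3(BJ)/def2-TZVP, 28.8 kcal/mol at ωB97X-D/6-311+G(d,p) and 28.1 kcal/mol at ωB97M-V/def2-TZVP. Does a surrounding medium matter? The barrier, counted from the reactant at its lowest located minimum, rises by 3.4 kcal/mol on the way from the gas phase into the SMD (solvation model based on density) continuum model of acetonitrile, at B3LYP-D3(BJ)/def2-SVP, in electronic energy. Where does the step end? It comes out with a -30.0 kcal/mol reaction energy between the minima at the two ends of the path, in electronic energy at ωB97M-V/def2-TZVP//B3LYP-D3(BJ)/def2-SVP in the gas phase.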